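What sits on the reacting atoms, and what can be said before any energy is known? The drawing is `[CH:3]#[N+:7][S-:6].C[C:8](C)=[CH:9]c1ccccc1>>C[C:8]1(C)[S:6][N:7]=[CH:3][C@@H:9]1c1ccccc1`. On the alkene, C8 carries two methyl groups, while C9 carries a hydrogen and a phenyl ring. In the other molecule, C3 carries one hydrogen and is joined to N7, and N7 is joined to S6. The formal positive charge stands on N7 and the formal negative charge on S6. C3-C9 and S6-C8 are the new bonds, C3-N7 drops from a triple to a double bond, and C9-C8 drops to a single bond. S6 therefore ends on the carbon with the two methyl groups, and C3 ends on the carbon with the phenyl ring. The ring of the product as drawn has five atoms. As drawn, from left to right, this step is a 1,3-dipolar cycloaddition of a nitrile sulfide to an alkene.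

What should such a change cost? The forecaster reasoned that a nitrile sulfide would be very reactive because its sulfur-nitrogen bond was weak and the dipole poorly stabilized. It reasoned that the intrinsic barrier would be low. The forecaster judged that the two methyl groups and the phenyl ring would add some distortion cost. The barrier should then stand somewhat above that of an unsubstituted alkene. The forecaster argued that two sigma bonds would replace two pi bonds and that a high-energy dipole would be consumed. One would expect a strongly exothermic step from that. The forecaster thought the weak carbon-sulfur bond and the lost conjugation between alkene and phenyl ring would temper it.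

A barrier is a claim about two points, so a sceptic first asks which two, and in which kind of energy. Unless something else is named, an energy here is an electronic energy at ωB97M-V/def2-TZVP on geometries from B3LYP-D3(BJ)/def2-SVP in the gas phase, and a barrier is counted from the separated molecules. How high is the saddle point on that count? The calculation finds a 9.9 kcal/mol barrier in electronic energy above the separated molecules at ωB97M-V/def2-TZVP//B3LYP-D3(BJ)/def2-SVP in the gas phase. The blind forecast of 12.0 kcal/mol for the barrier in electronic energy above the separated molecules at ωB97M-V/def2-TZVP//B3LYP-D3(BJ)/def2-SVP in the gas phase was 2.1 kcal/mol too high.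

Does that number survive once the nuclei are given their vibrations? Counting zero-point energy yields an 11.0 kcal/mol barrier in electronic energy with zero-point energy above the separated molecules at ωB97M-V/def2-TZVP//B3LYP-D3(BJ)/def2-SVP in the gas phase. The enthalpy of activation is the heat content of the saddle point minus that of the separated molecules at constant pressure, with zero-point and thermal energy included. For that quantity the saddle point has a 10.3 kcal/mol barrier in enthalpy above the separated molecules at ωB97M-V/def2-TZVP//B3LYP-D3(BJ)/def2-SVP in the gas phase.

What does a free energy say? The harmonic treatment comes to a 22.2 kcal/mol barrier in free energy (harmonic, 1 atm) above the separated molecules at ωB97M-V/def2-TZVP//B3LYP-D3(BJ)/def2-SVP in the gas phase. Handling the low modes after Grimme gives a 22.6 kcal/mol barrier in free energy (low modes after Grimme, 1 atm) above the separated molecules at ωB97M-V/def2-TZVP//B3LYP-D3(BJ)/def2-SVP in the gas phase. Does the standard state count as well? Changing it gives a 20.3 kcal/mol barrier in free energy (harmonic, 1 M) above the separated molecules at ωB97M-V/def2-TZVP//B3LYP-D3(BJ)/def2-SVP in the gas phase and a 20.7 kcal/mol barrier in free energy (low modes after Grimme, 1 M) above the separated molecules at ωB97M-V/def2-TZVP//B3LYP-D3(BJ)/def2-SVP in the gas phase.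

Where does the step lead? The path has a -36.3 kcal/mol reaction energy in electronic energy between the minima at the two ends of the path at B3LYP-D3(BJ)/def2-SVP in the gas phase. The same path also has a -46.0 kcal/mol reaction energy in electronic energy between the minima at the two ends of the path at ωB97M-V/def2-TZVP//B3LYP-D3(BJ)/def2-SVP in the gas phase. The step has a -51.9 kcal/mol reaction energy in electronic energy between the separate, relaxed molecules of the two sides at ωB97M-V/def2-TZVP//B3LYP-D3(BJ)/def2-SVP in the gas phase. The blind forecast of -40.0 kcal/mol for the reaction energy in electronic energy between the separate, relaxed molecules of the two sides at ωB97M-V/def2-TZVP//B3LYP-D3(BJ)/def2-SVP in the gas phase was 11.9 kcal/mol too high.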